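Let us begin with what hangs on the reacting atoms. Here is the step on the board: `c1cncc(/[C:7](=[CH:8]\COC[CH:9]=[CH2:4])[CH:1]=[CH2:2])c1>>c1cncc([C:7]2=[CH:1][CH2:2][CH2:4][C@@H:9]3COC[C@H:8]32)c1`. We see that C7 carries the pyridine ring and has two carbon neighbours, C1 and C8, and it is double-bonded to C8. C1 is double-bonded to the end carbon C2. C8 carries a methylene that leads through an oxygen and a second methylene to C9, and C9 is double-bonded to the end carbon C4. Reading across the arrow, C8-C9 forms and C2-C4 forms. C7-C1 rises to a double bond, while C8-C7, C1-C2 and C9-C4 each drop to a single bond. The product has a six-membered ring fused to a five-membered ring that holds the oxygen.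

As drawn, from left to right, this step is an intramolecular Diels-Alder reaction.

What height should we look for? The forecaster reasoned that the pyridine ring on C7 would neither greatly raise nor greatly lower the barrier. It reasoned that the plain vinyl end should offer no strong polar help, and that the main help should come from the tether. It expected some extra cost where the pyridine ring on C7 would stand next to the methylene on C8. The forecaster thought that trading two double bonds for two new single bonds should release much energy, and that the new ring fusion and a lost conjugated double bond should give some of it back.

Now we fix our terms. The setting, unless another is named: electronic energy, ωB97M-V/def2-TZVP//B3LYP-D3(BJ)/def2-SVP, the gas phase, with a barrier measured from the reactant at its lowest located minimum.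

The calculation arrives at a 25.7 kcal/mol barrier in electronic energy above the reactant at its lowest located minimum at ωB97M-V/def2-TZVP//B3LYP-D3(BJ)/def2-SVP in the gas phase. On the height of the saddle point, the blind forecast of 24.0 kcal/mol for the barrier in electronic energy above the reactant at its lowest located minimum at ωB97M-V/def2-TZVP//B3LYP-D3(BJ)/def2-SVP in the gas phase lies 1.7 kcal/mol under the calculated value and counts as a hit.

From where do we count? We can take another starting point, which gives a 24.6 kcal/mol barrier in electronic energy above the minimum at the reactant end of the path at ωB97M-V/def2-TZVP//B3LYP-D3(BJ)/def2-SVP in the gas phase.

How far does the choice of level move the height? With the saddle point and the minima on both sides kept as optimised at B3LYP-D3(BJ)/def2-SVP, the barrier in electronic energy above the reactant at its lowest located minimum in the gas phase comes to 21.2 kcal/mol at B3LYP-D3(BJ)/def2-SVP, 24.4 kcal/mol at M06-2X/6-311+G(d,p), 26.4 kcal/mol at ωB97X-D/def2-TZVP and 25.7 kcal/mol at ωB97M-V/def2-TZVP. Taking the shifts one at a time, with B3LYP-D3(BJ)/def2-SVP as the reference, M06-2X/6-311+G(d,p)//B3LYP-D3(BJ)/def2-SVP gives a barrier, counted from the reactant at its lowest located minimum, that is 3.2 kcal/mol higher, in electronic energy in the gas phase. And beside it, with B3LYP-D3(BJ)/def2-SVP as the reference, ωB97X-D/def2-TZVP//B3LYP-D3(BJ)/def2-SVP gives a barrier, counted from the reactant at its lowest located minimum, that is 5.2 kcal/mol higher, in electronic energy in the gas phase.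

Last we swap the medium. At B3LYP-D3(BJ)/def2-SVP, in electronic energy, a conductor-like polarizable continuum model of toluene in place of the gas phase moves the barrier, counted from the reactant at its lowest located minimum, by 0.3 kcal/mol: the two values count as about the same. Next, at B3LYP-D3(BJ)/def2-SVP, in electronic energy, the SMD (solvation model based on density) continuum model of toluene in place of the gas phase moves the barrier, counted from the reactant at its lowest located minimum, by 0.8 kcal/mol: the two values count as about the same. Then, at B3LYP-D3(BJ)/def2-SVP, in electronic energy, a conductor-like polarizable continuum model of acetonitrile in place of the gas phase moves the barrier, counted from the reactant at its lowest located minimum, by 0.6 kcal/mol: the two values count as about the same. Finally, at B3LYP-D3(BJ)/def2-SVP, in electronic energy, the SMD (solvation model based on density) continuum model of acetonitrile in place of the gas phase lowers the barrier, counted from the reactant at its lowest located minimum, by 1.2 kcal/mol.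

Where does the step lead? The path ends with a -39.6 kcal/mol reaction energy in electronic energy between the minima at the two ends of the path at ωB97M-V/def2-TZVP//B3LYP-D3(BJ)/def2-SVP in the gas phase. The geometry's own level has a -37.8 kcal/mol reaction energy in electronic energy between the minima at the two ends of the path at B3LYP-D3(BJ)/def2-SVP in the gas phase. We also write down a -38.4 kcal/mol reaction energy in electronic energy between the reactant and the product, each at its lowest located minimum at ωB97M-V/def2-TZVP//B3LYP-D3(BJ)/def2-SVP in the gas phase. The blind forecast of -36.0 kcal/mol for the reaction energy in electronic energy between the reactant and the product, each at its lowest located minimum at ωB97M-V/def2-TZVP//B3LYP-D3(BJ)/def2-SVP in the gas phase lies 2.4 kcal/mol over the calculated value.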